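`CN=[C:7]=[N:6]C.Fc1ccc([C:1](=[O:4])[OH:3])cc1`

The bonds to be made are N6-H3 and C7-O4, and the bond to be broken is O3-H3, in `CN=[C:7]=[N:6]C.Fc1ccc([C:1](=[O:4])[OH:3])cc1>>C/N=[C:7](/[NH:6]C)[O:4][C:1](c1ccc(F)cc1)=[O:3]`. As drawn, from left to right, this step is an addition of a carboxylic acid to a carbodiimide over a ring of six, giving the O-acylisourea. The carbodiimide `CN=[C:7]=[N:6]C` has one carbon, C7, between two nitrogens, with a double bond from C7 to each. N6 is one of these nitrogens, and each nitrogen carries a methyl group. C7 carries no hydrogen and no other group. The acid `[O:4]=[C:1]([OH:3])c1ccc(F)cc1` is a fluorobenzoic acid: C1 is the acid carbon, attached to a benzene ring with the fluorine para to it. C1 has two oxygens, O4 drawn with a double bond and O3 drawn with a single bond and carrying H3. O4, the doubly bonded oxygen, is the one that reaches C7, and H3 passes from O3 to N6. At C1 the drawing changes as well: O4-C1 drops to a single bond and C1-O3 rises to a double bond. At the carbodiimide carbon, N6-C7 drops to a single bond. In the product `C/N=[C:7](/[NH:6]C)[O:4][C:1](=[O:3])c1ccc(F)cc1`, C7 bears three heteroatoms: O4, N6 and the other nitrogen. N6 now bears a methyl group, the former H3 and C7, and O4 links C7 to C1, whose O3 is the carbonyl oxygen. Each barrier stands above the separated molecules; the level is B3LYP-D3(BJ)/def2-SVP throughout, and the kind of energy is electronic; no structure was relaxed in a solvent model: each such model acts on the gas-phase geometries as they are. This step's barrier stands at 2.7 kcal/mol in a conductor-like polarizable continuum model of acetonitrile and at 3.6 kcal/mol in the SMD (solvation model based on density) continuum model of acetonitrile; the shift with the change of model is +0.9 kcal/mol. Looking at all 47 counted steps of this class, the shifts centre on a median of +0.9 kcal/mol, with eight of ten inside +0.6 kcal/mol to +1.2 kcal/mol; this step, itself counted, lies within that span. With a further step of the class in view, add 0.9 kcal/mol to the value in the conductor-like model of acetonitrile, and the result estimates that step's barrier in the SMD model of acetonitrile, the margin being 0.3 kcal/mol (so far does the span reach from its median); the margin takes up the spread of the shift: how near a continuum model comes to a real solvent is another matter. Put to this step, the rule gives 2.7 kcal/mol plus 0.9 kcal/mol, or 3.6 kcal/mol: to the tenth the barrier computed in the SMD model of acetonitrile; the barrier in the conductor-like model of acetonitrile, left as it is, lies 0.9 kcal/mol from the value computed in the SMD model of acetonitrile. On the same geometries the more reliable ωB97M-V/def2-TZVP puts this step's gas-phase barrier 5.7 kcal/mol higher than B3LYP-D3(BJ)/def2-SVP does.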